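I start with the drawing. The methoxy member is `CO[C:2]1=[C:3](C)[CH2:1][S:4](=O)(=O)[CH2:8]1` and the acetyl member is `CC(=O)[C:2]1=[C:3](C)[CH2:1][S:4](=O)(=O)[CH2:8]1`. Each is a five-membered ring with one double bond. S4 carries two oxygens and sits between C1 and C8. C1 is a ring methylene bonded to C3. C8 is a ring methylene bonded to C2. C2 and C3 hold the double bond. C3 carries a methyl group. C2 carries the group that varies. That is the one change: methoxy on C2, or acetyl on C2.

Now the reaction. C1-S4 breaks and C8-S4 breaks. Sulfur dioxide leaves and a diene remains. Where does the change sit? The varied group stands on neither carbon that parts from sulfur. It stands next to one of them: C2 is bonded to C8. C2 becomes an inner carbon of the diene.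

From the structures alone, what should the group do? The forecaster pictured C1 and C8 sharing a delocalized character through the C2-C3 double bond at the transition state. It reasoned that the acetyl carbonyl would spread that character over more atoms. It thought a methoxy group would be a poorer partner for such a system. The forecaster concluded that the acetyl member would have the lower barrier by a definite gap.

Barriers are counted from the reactant at its lowest located minimum; unless something else is named they are given in electronic energy, in the gas phase, at ωB97M-V/def2-TZVP//B3LYP-D3(BJ)/def2-SVP. The blind forecast that the acetyl member would have the lower barrier does not hold: the barrier in electronic energy above the reactant at its lowest located minimum at ωB97M-V/def2-TZVP//B3LYP-D3(BJ)/def2-SVP in the gas phase for the methoxy member, 31.4 kcal/mol, is lower than that for the acetyl member, 34.8 kcal/mol. On the size of that gap, the blind forecast of 1.5 kcal/mol for the gap by which the acetyl member would lie below the other, both barriers taken in electronic energy above the reactant at its lowest located minimum at ωB97M-V/def2-TZVP//B3LYP-D3(BJ)/def2-SVP in the gas phase, came out 4.9 kcal/mol too large. I fix the step between the two members: the barrier in electronic energy above the reactant at its lowest located minimum at ωB97M-V/def2-TZVP//B3LYP-D3(BJ)/def2-SVP in the gas phase of the acetyl member lies 3.4 kcal/mol above that of the methoxy member. Beside it I set a second pair of barriers: the barrier in electronic energy above the reactant at its lowest located minimum at B3LYP-D3(BJ)/def2-SVP in the gas phase for the acetyl member, 21.1 kcal/mol, is higher than that for the methoxy member, 17.9 kcal/mol.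

Next I look at each transition state. By bond order is meant the Wiberg bond order in the IAO basis, by charge the IAO charge, at B3LYP-D3(BJ)/def2-SVP. I begin with the two breaking bonds as a pair: the mean share of their change in bond order that the two breaking bonds have made at the transition state of the methoxy member, 46%, is smaller than that at the transition state of the acetyl member, 56%. How evenly do they go? The synchronicity at the transition state of the methoxy member, 0.78, is smaller than that at the transition state of the acetyl member, 0.88. And where on the path does the saddle point stand? The transition state is central in both members.

Now the atoms that part. C1 has the methyl-bearing C3 as its neighbour, and I check its charge: the charge on C1 at the transition state of the methoxy member, -0.31 e, and that at the transition state of the acetyl member, -0.31 e, are about the same. S4 is the atom that both carbons leave: the charge on S4 at the transition state of the acetyl member, 1.52 e, is more negative than that at the transition state of the methoxy member, 1.56 e. Where does the step end? The reaction energy in electronic energy between the separate, relaxed molecules of the two sides at ωB97M-V/def2-TZVP//B3LYP-D3(BJ)/def2-SVP in the gas phase for the acetyl member, 19.7 kcal/mol, is higher than that for the methoxy member, 14.5 kcal/mol. C8 remains, the neighbour of C2: the charge on C8 at the transition state of the acetyl member, -0.33 e, is more positive than that at the transition state of the methoxy member, -0.42 e.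

Does the charge on C8 at the transition state go along with the barrier?

In this pair the lower barrier in electronic energy above the reactant at its lowest located minimum at ωB97M-V/def2-TZVP//B3LYP-D3(BJ)/def2-SVP in the gas phase goes with the more negative charge on C8 at the transition state.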